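Six atoms make up the ring in which the bonds change, and the cyano member draws them plainly: `N#C[C:1]([CH:3]=[CH2:9])=[CH2:2].C[C:4](c1ccccc1)=[S:7]>>C[C@@:4]1(c2ccccc2)[CH2:9][CH:3]=[C:1](C#N)[CH2:2][S:7]1`. What can be read here with no calculation at all? Four of the six atoms, C9, C3, C1 and C2, are the carbon chain of `[CH2:9]=[CH:3][C:1](=[CH2:2])C#N`; the other two, C4 and S7, are the carbon and the sulfur of `C[C:4](=[S:7])c1ccccc1`. Two bonds form: C9-C4 forms at one end of the chain and C2-S7 forms at the other. On the way to the product, C4-S7 drops to a single bond, C1-C2 drops to a single bond, C9-C3 drops to a single bond, and C3-C1 rises to a double bond.

The same ring closes in all four members, and the molecule with the sulfur stays unchanged from member to member. What differs is the group on C1, the chain carbon bonded to C2 and C3. That group therefore stands on a ring atom, directly next to C2, the carbon that takes up the sulfur, with C3 between it and C9. The other three dienes are `[CH2:9]=[CH:3][C:1](=[CH2:2])C=O` for the formyl member, `[CH2:9]=[CH:3][C:1](=[CH2:2])OC` for the methoxy member and `[CH2:9]=[CH:3][C:1](=[CH2:2])C` for the methyl member. As drawn, the four fall into two pairs. The cyano and formyl groups each hold a multiple bond, to nitrogen in one and to oxygen in the other, and each reaches C1 through a carbon. The methoxy and methyl groups hold single bonds alone; the methoxy group reaches C1 through oxygen, the methyl group through carbon.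

Does this drawn division mean anything for the energy? Before a number can be weighed, its terms have to be known: unless the sentence names something else, read every energy as electronic energy at ωB97M-V/def2-TZVP on geometries from B3LYP-D3(BJ)/def2-SVP in the gas phase and every barrier as measured from the separated molecules. How high, then, is the climb in each member? In rising order of the barrier in electronic energy above the separated molecules at ωB97M-V/def2-TZVP//B3LYP-D3(BJ)/def2-SVP in the gas phase: the formyl member, 10.6 kcal/mol; the cyano member, 13.2 kcal/mol, and the methyl member, 14.0 kcal/mol, about the same; the methoxy member, 15.1 kcal/mol. How wide is the spread, and how much of it hangs on the method? The calculation places a range of 4.5 kcal/mol between the lowest and the highest value of the barrier in electronic energy above the separated molecules at ωB97M-V/def2-TZVP//B3LYP-D3(BJ)/def2-SVP in the gas phase in the series beside a range of 5.9 kcal/mol between the lowest and the highest value of the barrier in electronic energy above the separated molecules at B3LYP-D3(BJ)/def2-SVP in the gas phase in the series.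

A barrier alone leaves open what moves with it, and each candidate has to be examined by itself. What does each closure of the ring yield overall? In rising order of the reaction energy in electronic energy between the separate, relaxed molecules of the two sides at ωB97M-V/def2-TZVP//B3LYP-D3(BJ)/def2-SVP in the gas phase: the formyl member, -43.2 kcal/mol; the cyano member, -40.1 kcal/mol; the methyl member, -38.8 kcal/mol; the methoxy member, -33.9 kcal/mol. Does the reaction energy go along with the barrier here? Among the four members, in every pair that differs in both, the lower barrier in electronic energy above the separated molecules at ωB97M-V/def2-TZVP//B3LYP-D3(BJ)/def2-SVP in the gas phase goes with the lower reaction energy between the separate, relaxed molecules of the two sides.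

Now the geometry of the transition state, one new bond at a time. How long is C9-C4 at that point? In rising order of the length of C9-C4 at the transition state: the methoxy member, 2.33 Å; the methyl member, 2.37 Å; the formyl member, 2.72 Å; the cyano member, 2.76 Å. Does the C9-C4 distance go along with the barrier? Among the four members, in four of the five pairs that differ in both, the lower barrier in electronic energy above the separated molecules at ωB97M-V/def2-TZVP//B3LYP-D3(BJ)/def2-SVP in the gas phase goes with the longer C9-C4 distance at the transition state, in the other one with the shorter.

Now the new bond to sulfur. How long is C2-S7 at the transition state? In rising order of the length of C2-S7 at the transition state: the formyl member, 2.08 Å, and the cyano member, 2.11 Å, about the same; the methoxy member, 2.32 Å; the methyl member, 2.37 Å. Does the C2-S7 distance go along with the barrier? Among the four members, in three of the four pairs that differ in both, the lower barrier in electronic energy above the separated molecules at ωB97M-V/def2-TZVP//B3LYP-D3(BJ)/def2-SVP in the gas phase goes with the shorter C2-S7 distance at the transition state, in the other one with the longer; in one further pair the barrier differs though that distance does not.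

Now to the progress of each new bond, where bond orders are Wiberg bond orders in the IAO basis, at B3LYP-D3(BJ)/def2-SVP. What share of its change has C9-C4 made at the transition state? In rising order of the share of its change in bond order that C9-C4 has made at the transition state: the cyano member, 18%, and the formyl member, 20%, about the same; the methyl member, 31%, and the methoxy member, 33%, about the same. And C2-S7? In rising order of the share of its change in bond order that C2-S7 has made at the transition state: the methyl member, 43%, and the methoxy member, 47%, about the same; the cyano member, 63%, and the formyl member, 67%, about the same.

Which of the two new bonds has come further in the cyano and formyl members? C2-S7 is further along than C9-C4 at the transition state of the cyano member, and at the transition state of the formyl member, C2-S7 is further along than C9-C4. And where on the path does each transition state stand? The transition state of the cyano member is central, and the transition state of the formyl member is central. For the other pair, the transition state of the methyl member is early, and the transition state of the methoxy member is early.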